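The forecaster thought first of a five-membered oxygen ring being pinched shut across its oxygen. The drawn structures show what that means. In `C[c:1]1o[c:3](N)[c:8](O)[c:7]1N` the ring oxygen is flanked by C1, which bears a methyl group, and by C3, which bears an amino group. C8 carries a hydroxy group and C7 a second amino group. In `C[C:1]12O[C:3]1(N)[C:8](O)=[C:7]2N` the new bond C3-C1 forms, so that C1, C3 and the oxygen make a three-membered ring, while C1, C3, C8 and C7 make a four-membered ring that shares the same edge. C3-C8 drops to a single bond. C8-C7 rises to a double bond. C1-C7 drops to a single bond.

The forecaster reasoned that the reactant would give up the stabilization of its cyclic conjugated system. It reasoned that the amino and hydroxy groups would reinforce that stabilization by pushing density into the ring. The product was thought to pay for two small fused rings as well, with C1 and C3 each becoming quaternary. The forecaster judged that the methyl and amino groups at these two centres would offer only slight relief. The forecaster concluded that the product would lie well above the reactant, and that the climb to the saddle point would be demanding. The forecaster inferred that the transition state should then look like the product, with the new bond largely made. For the C1 to C3 separation, the forecaster pictured a contraction from the width of the ring toward a single bond, and it expected the saddle point to be caught short of the final distance.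

Now the geometry of the calculation. The saddle point shows a C3-C1 distance of 1.88 Å at the transition state, and the contraction ends at a C3-C1 distance of 1.47 Å at the product end of the path. The reacting atoms C1 and C3 form a ring of three atoms there with the bridging oxygen, and along the path the bonds change in one stage. For the electronic side a convention is needed: bond orders are Wiberg bond orders in the IAO basis and charges are IAO charges, at B3LYP-D3(BJ)/def2-SVP. The calculation gives C3-C1 with a bond order of 0.40 at the transition state, and C3-C1 stands at 38% of its change in bond order. Around the four-membered ring it gives C3-C8 with a bond order of 0.95, C8-C7 with a bond order of 1.52 and C1-C7 with a bond order of 1.03. The two carbons that join differ in charge. C3 goes from a charge of 0.25 e on C3 at the reactant end of the path to a charge of 0.39 e on C3 at the transition state. C1 goes from a charge of 0.08 e on C1 at the reactant end of the path to a charge of -0.07 e on C1 at the transition state.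

The remaining question is how high the path runs. On the convention for energies, what follows is electronic energy at M06-2X/def2-TZVP on geometries from B3LYP-D3(BJ)/def2-SVP in the gas phase wherever nothing else is named, with each barrier counted from the minimum at the reactant end of the path. The calculation gives a barrier of 77.3 kcal/mol in electronic energy above the minimum at the reactant end of the path at M06-2X/def2-TZVP//B3LYP-D3(BJ)/def2-SVP in the gas phase. Across the whole step it gives a reaction energy of 53.9 kcal/mol in electronic energy between the minima at the two ends of the path at M06-2X/def2-TZVP//B3LYP-D3(BJ)/def2-SVP in the gas phase.

The verdicts can be taken item by item. On the length of the forming bond: the blind forecast of 1.90 Å for C3-C1 at the transition state came out 0.02 Å too long, which counts as a hit. On the height of the climb: the blind forecast of 62.0 kcal/mol for the barrier in electronic energy above the minimum at the reactant end of the path at M06-2X/def2-TZVP//B3LYP-D3(BJ)/def2-SVP in the gas phase came out 15.3 kcal/mol too low. On the position of the saddle point along the path: the blind forecast that the transition state would be late does not hold: this is an early transition state.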